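How high is the barrier for this step, and what does its transition state look like, if one starts from the drawn structures?

Let us begin with what the forecaster could see, and what not. The forecaster could see the structures, the bonds that change, the level and the medium, and it could see no number of the calculation. You can stand in the same place, so here are the two sides as drawn: `CC[C@@H:7](CC(=O)OC)[C:6](=O)[CH:8]=[N+:1]=[N-:4]>>CC[C@@H:7](CC(=O)OC)[CH:8]=[C:6]=O.[N:1]#[N:4]`.

As drawn, from left to right, this step is a Wolff rearrangement.

Read the left side atom by atom. C6 carries the carbonyl oxygen and is joined to C7 and to C8. C7 bears a hydrogen, an ethyl group and a methylene carrying the methyl ester group. C8 bears a hydrogen and the diazo unit, N1 and N4. On the right side, C7 sits on C8, and C6 is the central carbon of the ketene, with its oxygen still in place. N1 and N4 leave as a free dinitrogen molecule. So C7-C6 breaks, C7-C8 forms, C8-N1 breaks, C6-C8 rises to a double bond and N1-N4 rises to a triple bond, all in the same step.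

Now follow the forecaster's thoughts. The forecaster reasoned that a secondary carbon such as C7 should migrate comfortably. The forecaster reasoned that the release of so stable a dinitrogen molecule should make the step strongly exothermic. The forecaster concluded that the transition state should then be early, closer to the reactant than to the ketene. It expected C7 to stay much closer to C6 than to C8 at that point. So C7-C6 should be only modestly lengthened, and the new C7-C8 contact should still be long. For the barrier, the forecaster assumed a height in the range of simple aliphatic diazoketones.

Now to the calculation. From here on, energies are given in electronic energy at ωB97M-V/def2-TZVP//B3LYP-D3(BJ)/def2-SVP in the gas phase, unless something else is named, and a barrier is counted from the reactant at its lowest located minimum. Take the height of the step to begin with. The calculation gives a 31.4 kcal/mol barrier in electronic energy above the reactant at its lowest located minimum at ωB97M-V/def2-TZVP//B3LYP-D3(BJ)/def2-SVP in the gas phase. The blind forecast of 27.0 kcal/mol for the barrier in electronic energy above the reactant at its lowest located minimum at ωB97M-V/def2-TZVP//B3LYP-D3(BJ)/def2-SVP in the gas phase came out 4.4 kcal/mol too low. The other energy to know is a reaction energy of -32.9 kcal/mol in electronic energy between the separate, relaxed molecules of the two sides at ωB97M-V/def2-TZVP//B3LYP-D3(BJ)/def2-SVP in the gas phase.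

Next the geometry, one bond at a time. Take the bond that C7 gives up. It enters the path with C7-C6 measuring 1.53 Å at the reactant end of the path, and the optimised transition state has C7-C6 measuring 1.61 Å at the transition state. The forecast of 1.68 Å for C7-C6 came out 0.07 Å too long, which counts as a hit. Now the bond that C7 is making to C8. The path ends with C7-C8 measuring 1.52 Å at the product end of the path, and the transition state has C7-C8 measuring 2.24 Å at the transition state. The forecast of 2.05 Å for C7-C8 came out 0.19 Å too short. The third bond is the one to the leaving nitrogen, where the path has C8-N1 measuring 1.31 Å at the reactant end of the path and then C8-N1 measuring 2.18 Å at the transition state.

A further question concerns the electrons in these bonds. Here charges are IAO charges and bond orders are Wiberg bond orders in the IAO basis, at B3LYP-D3(BJ)/def2-SVP. The three bonds that form or break show a C7-C8 bond order of 0.16 at the transition state, a C7-C6 bond order of 0.78 and a C8-N1 bond order of 0.22. The two remaining bonds have a C6-C8 bond order of 1.38 and an N1-N4 bond order of 2.95. The charges at the leaving end deserve a look as well. The reactant has a charge of 0.26 e on N1 at the reactant end of the path and a charge of -0.28 e on C8. The saddle of the path has a charge of 0.06 e on N1 at the transition state and a charge of -0.23 e on C8.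

Now the progress of each bond. C7-C8 has covered 16% of the way to its product bond order, and C7-C6 has covered 17% of the way to its product bond order. C8-N1 has covered 84% of the way to its product bond order. The three forming and breaking bonds have made 39% of their change in bond order on average. Along the path C7-C8 lags behind C8-N1, and along the path C7-C6 lags behind C8-N1. Over its whole length, the path has a single stage. There remains the look of the transition state. The blind forecast that the transition state would be early holds: the transition state is early.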